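At the reactant end of the path all bonds stand as on the left-hand side of the reaction `C[Se@@:2]([CH2:3][C:5]([N+](=O)[O-])=[CH2:9])=[O:1]>>C[Se:2][O:1][CH2:9][C:5]([N+](=O)[O-])=[CH2:3]`. Se2 carries a methyl group, the oxygen O1 and the methylene carbon C3. From C3 the chain goes on to C5, which bears the nitro group, and C5 is joined by a double bond to the terminal methylene carbon C9. C9 and O1 are unbonded in this structure, and they lie at the two ends of the chain O1, Se2, C3, C5, C9. The step drawn here, read from left to right, is a [2,3]-sigmatropic rearrangement of an allylic sulfoxide or selenoxide (the Mislow-Evans type). The right-hand side shows what the drawing demands. C9-O1 forms and C3-Se2 breaks, so O1 stays on Se2 and gains C9 as a second neighbour, while C3 loses its link to selenium. The drawing also shows that C5-C3 rises to a double bond, that C9-C5 drops to a single bond and that Se2-O1 drops to a single bond. The methyl group stays on Se2 and the nitro group stays on C5, and C3 is the terminal methylene carbon on the right-hand side. At the transition state the reacting atoms O1, Se2, C3, C5 and C9 form a ring of five atoms. The path runs in one stage. Where does the transition state lie? The transition state comes at 38% of the stretch of the path in which the bonds change. For what comes next, bond orders are Wiberg bond orders in the IAO basis and charges are IAO charges. Throughout, energies are given in electronic energy at B3LYP-D3(BJ)/def2-SVP in the gas phase, unless something else is named, and a barrier is counted from the minimum at the reactant end of the path. How far has the bond change gone at the transition state? The two forming and breaking bonds have made 34% of their change in bond order at the transition state, on average: by that measure (under 40% early, over 60% late) it is early; where it lies on the way, in per cent of the stretch, is another measure. How high does the transition state stand? The calculation gives a barrier of 5.9 kcal/mol in electronic energy above the minimum at the reactant end of the path at B3LYP-D3(BJ)/def2-SVP in the gas phase. Beside it stands a barrier of 11.8 kcal/mol in electronic energy above the minimum at the reactant end of the path at ωB97M-V/def2-TZVP//B3LYP-D3(BJ)/def2-SVP in the gas phase. Past the saddle point, the pair to watch is C9 and O1, with C3 and Se2 beside it. At 51% of the stretch of the path in which the bonds change the electronic energy at B3LYP-D3(BJ)/def2-SVP in the gas phase is 3.1 kcal/mol above the minimum at the reactant end of the path, with C9-O1 at 1.73 Å (bond order 0.66), C3-Se2 at 2.41 Å (0.42). The same two atom pairs, C9-O1 and C3-Se2, are the ones to read at the next point. At 99% of that stretch the energy is -10.6 kcal/mol, with C9-O1 at 1.45 Å (bond order 0.93), C3-Se2 at 3.04 Å (0.06). At 99% of that stretch the path is not yet at its end: the energy there lies 6.0 kcal/mol above the minimum at the product end of the path. The step has a reaction energy in electronic energy between the minima at the two ends of the path at B3LYP-D3(BJ)/def2-SVP in the gas phase that comes to -16.6 kcal/mol.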